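`CCC[C:7]1=[CH:4][CH:2]=[CH:9][C@@H:3]1[B:5](C)C`

On seeing the structures, the first thought would go to the boron atom B5 and the empty p orbital it should carry. The step as drawn is `CCC[C:7]1=[CH:4][CH:2]=[CH:9][C@@H:3]1[B:5](C)C>>CCC[C@@:7]1([B:5](C)C)[CH:4]=[CH:2][CH:9]=[CH:3]1`. The step drawn here, read from left to right, is a [1,5]-sigmatropic shift of a boryl group around a cyclopentadiene ring.

The reactant `CCC[C:7]1=[CH:4][CH:2]=[CH:9][C@@H:3]1[B:5](C)C` has a five-membered carbon ring that runs C3, C7, C4, C2, C9 and back to C3. C3 is the one saturated ring carbon, and it bears one hydrogen and the dimethylboryl group, whose boron is B5. C7 carries the propyl group and is doubly bonded to C4, and C2 and C9 make up the second double bond of the ring. In the product `CCC[C:7]1([B:5](C)C)[CH:4]=[CH:2][CH:9]=[CH:3]1`, C7 is the saturated ring carbon and bears both the propyl group and the dimethylboryl group. The B5-C3 bond breaks and the B5-C7 bond forms in the same step. C3-C9 and C4-C2 each rise to a double bond, and C7-C4 and C2-C9 each drop to a single bond. The two methyl groups on B5 and the propyl chain take no part in the bonds that change.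

The forecaster reasoned that an empty orbital should make boron an excellent migrating group. The forecaster pictured the boron roughly symmetrically above the C3-C7 edge at the transition state. The vacant orbital would overlap both carbons there, and the other three ring carbons would hold a delocalized pi system. The forecaster reasoned that bonding of three centers through the empty orbital should cost little energy. The forecaster concluded that this near symmetry should make the transition state central. The forecaster judged that each partial bond should be stretched past a normal boron-carbon single bond. The forecaster assumed that the forming bond and the breaking bond should be equal in length. The forecaster guessed a barrier from the same bridging argument.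

How long are the two bonds to boron on the way across? The path opens with a B5-C3 distance of 1.61 Å at the reactant end of the path. The saddle point of the calculation has a B5-C3 distance of 1.81 Å at the transition state. The forecast of 2.05 Å for B5-C3 is 0.24 Å longer than the calculated value. The new contact in the same structure comes with a B5-C7 distance of 1.79 Å. The forecast of 2.05 Å for B5-C7 is 0.26 Å longer than the calculated value. The path closes with a B5-C7 distance of 1.63 Å at the product end of the path.

What of the bonding itself? By bond order is meant the Wiberg bond order in the IAO basis, by charge the IAO charge, at B3LYP-D3(BJ)/def2-SVP. The two contacts to boron carry a bond order of 0.54 for B5-C7 at the transition state and a bond order of 0.50 for B5-C3. In the ring, the optimised structure has a bond order of 1.31 for C3-C9 and a bond order of 1.48 for C4-C2. The other two ring bonds that change carry a bond order of 1.24 for C7-C4 and a bond order of 1.42 for C2-C9.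

How far along the path does the saddle point lie? B5-C7 has covered 60% of the way to its product bond order, and B5-C3 has covered 52% of the way to its product bond order. The two forming and breaking bonds have made 56% of their change in bond order on average, with a synchronicity of 0.92 at the transition state. The blind forecast that the transition state would be central holds: the transition state is central.

The charges on the three atoms involved are the next question. The path opens with B5 with a charge of 0.35 e at the reactant end of the path, C3 with a charge of -0.24 e and C7 with a charge of 0.02 e. The saddle point has B5 with a charge of 0.28 e at the transition state, C3 with a charge of -0.19 e and C7 with a charge of -0.04 e.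

How high is the step, and where does it end? What follows is electronic energy at ωB97M-V/def2-TZVP on geometries from B3LYP-D3(BJ)/def2-SVP in the gas phase wherever nothing else is named, with each barrier counted from the minimum at the reactant end of the path. For the whole step the calculation has a reaction energy of 2.9 kcal/mol in electronic energy between the minima at the two ends of the path at ωB97M-V/def2-TZVP//B3LYP-D3(BJ)/def2-SVP in the gas phase. The climb comes out as a 5.9 kcal/mol barrier in electronic energy above the minimum at the reactant end of the path at ωB97M-V/def2-TZVP//B3LYP-D3(BJ)/def2-SVP in the gas phase. The blind forecast of 13.0 kcal/mol for the barrier in electronic energy above the minimum at the reactant end of the path at ωB97M-V/def2-TZVP//B3LYP-D3(BJ)/def2-SVP in the gas phase lies 7.1 kcal/mol over the calculated value.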